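`Clc1cccc([C:8](=[CH2:9])[N-:5][N+:1]#[C:6]c2ccccc2)c1`

A: The one bond to make is C6-C9, and none has to break: `Clc1cccc([C:8](=[CH2:9])[N-:5][N+:1]#[C:6]c2ccccc2)c1>>Clc1cccc([C:8]2=[N:5][N:1]=[C:6](c3ccccc3)[CH2:9]2)c1`.

B: And the bonds that stay in place?

A: C8-C9 drops to a single bond, N5-C8 rises to a double bond, and C6-N1 drops to a double bond.

B: What stands on the reacting atoms?

A: A phenyl group stands on C6, a chlorophenyl group on C8, and C9 is a methylene end with two hydrogens. The ring of the product counts five atoms.

B: Name the step.

A: As drawn, from left to right, this step is a 1,5-electrocyclisation of an N-vinyl nitrile imine.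

B: Then the open questions. Does charge move on C6 or C9 on the way to the saddle point? How long is the new contact there, and how far has each bond come?

A: The bond orders are of Wiberg's kind, in the IAO basis and the charges are IAO charges, at B3LYP-D3(BJ)/def2-SVP. The calculation places 0.06 e on C6 at the reactant end of the path and -0.37 e on C9. The saddle point carries 0.05 e on C6 at the transition state and -0.38 e on C9.

B: And the distance between those two carbons?

A: The optimised structure has C6-C9 measuring 2.42 Å, and the closed ring has C6-C9 measuring 1.51 Å at the product end of the path.

B: How much bonding is there at that distance?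

A: The new bond shows a bond order of 0.31 for C6-C9 at the transition state, next to a bond order of 1.52 for C8-C9. On the nitrogen side stand a bond order of 1.27 for N5-C8 and a bond order of 1.98 for C6-N1.

B: Where does that leave the saddle point on the path?

A: C6-C9 stands at 26% of its change in bond order. The saddle point is early, and the path runs in one stage.

B: How high is the climb to it?

A: Barriers are counted from the reactant at its lowest located minimum; unless something else is named they are given in enthalpy, in the gas phase, at ωB97M-V/def2-TZVP//B3LYP-D3(BJ)/def2-SVP. The calculation puts the step at a barrier in enthalpy above the reactant at its lowest located minimum at ωB97M-V/def2-TZVP//B3LYP-D3(BJ)/def2-SVP in the gas phase that comes to 11.7 kcal/mol.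

B: And where does the step end?

A: It ends with a -51.6 kcal/mol reaction energy in enthalpy between the separate, relaxed molecules of the two sides at ωB97M-V/def2-TZVP//B3LYP-D3(BJ)/def2-SVP in the gas phase.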